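`Fc1ccccc1[C:8]#[N+:9][S-:5].C[C:7]#[C:3]Br>>C[c:7]1[c:8](-c2ccccc2F)[n:9][s:5][c:3]1Br`

`Clc1ccccc1[C:8]#[N+:9][S-:5].C[C:7]#[C:3]Br>>C[c:7]1[c:8](-c2ccccc2Cl)[n:9][s:5][c:3]1Br`

Taken from left to right as drawn, the one reaction is a 1,3-dipolar cycloaddition of a nitrile sulfide to an alkyne and so is the other.

The same alkyne stands on the left-hand side of both reactions, with a methyl group on C7 and a bromine atom on C3. Beside it stands a nitrile sulfide: C8 is triple-bonded to N9, and N9 is bonded to S5, with a formal plus charge on N9 and a formal minus charge on S5. The right-hand side of each reaction is one molecule, a five-membered ring that runs C7, C8, N9, S5, C3 and back to C7. Two new bonds close that ring: C8-C7 forms and S5-C3 forms. Nothing breaks outright: C8-N9 and C7-C3, drawn triple on the left-hand side, stand as ring bonds on the right-hand side, and the ring carries neither formal charge. The one group that differs is the group on C8, which is 2-fluorophenyl in the 2-fluorophenyl member and 2-chlorophenyl in the 2-chlorophenyl member. On both sides of each reaction it sits directly on C8, an atom whose bonds change. The halogen itself stands on the phenyl carbon next to the one bonded to C8.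

Right-hand side less left-hand side, taken between the separate, relaxed molecules of the two sides: that is either member's reaction energy; the structures of reactants and products were optimised once, at B3LYP-D3(BJ)/def2-SVP, and both levels use them; gas phase and electronic energy are common to the four reaction energies; two reaction energies within 1.0 kcal/mol of each other are too close to call; otherwise the more negative one is named as the lower.

The 2-fluorophenyl member has a reaction energy of -70.7 kcal/mol at B3LYP/def2-SVP, the 2-chlorophenyl member one of -69.1 kcal/mol; the 2-fluorophenyl member's reaction energy is the lower of the two, by 1.6 kcal/mol.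

The reaction energies at B3LYP-D3(BJ)/def2-SVP are -80.7 kcal/mol (the 2-fluorophenyl member) and -79.8 kcal/mol (the 2-chlorophenyl member): a difference of 0.9 kcal/mol, too close to call.

On paper, the 2-chlorophenyl member's reaction forwards and the 2-fluorophenyl member's backwards add up to an exchange, whose energy is the 2-chlorophenyl member's reaction energy less the 2-fluorophenyl member's.

The step from B3LYP/def2-SVP to B3LYP-D3(BJ)/def2-SVP changes the reaction energy of the 2-fluorophenyl member by -10.0 kcal/mol and that of the 2-chlorophenyl member by -10.7 kcal/mol; the difference was +1.6 kcal/mol and becomes +0.9 kcal/mol: a change of 0.7 kcal/mol.

In this class, where 363 pairs of 281 reactions are counted, by size, reaction energies shift by 8.2 kcal/mol in the median and differences change by 0.3 kcal/mol; eight in ten differences change by no more than 0.9 kcal/mol; of 216 pairs with a lower member at B3LYP/def2-SVP, that member is still the lower at B3LYP-D3(BJ)/def2-SVP in 176, the other one in none, and the call is too close in 40; this pair is part of that count.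

In the case of one more pair from this class, no correction is applied: the difference at B3LYP/def2-SVP is taken over at B3LYP-D3(BJ)/def2-SVP, and eight times out of ten that misses by 0.9 kcal/mol or less; in 176 of the 216 ranked pairs the lower member stays the same; for a single reaction energy the median shift is 8.2 kcal/mol, two times the difference's 0.3 kcal/mol or more; the counts compare one setting with the other and give no verdict on either level.

Carried over unchanged, this pair's difference would be off by 0.7 kcal/mol, within the 0.9 kcal/mol allowed; the ranking that can be given at B3LYP/def2-SVP, with the 2-fluorophenyl member lower, is too close to call at B3LYP-D3(BJ)/def2-SVP.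

How often such an estimate holds was counted on some computed cases of the class; for further cases it may hold less often.

B3LYP-D3(BJ)/def2-SVP puts the reaction energies too high: on the same geometries ωB97M-V/def2-TZVP gives -88.7 kcal/mol for the 2-fluorophenyl member and -88.0 kcal/mol for the 2-chlorophenyl member.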